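What happens when this amide gives off methane, and how high is the barrier of that step?

Start with the drawing, `O=C[NH:9][CH2:8][CH3:7]>>O=C[NH+:9]=[CH-:8].[CH4:7]`: a formyl group and a hydrogen sit on N9, C8 links N9 to C7, C8 bears H8 and one further hydrogen, and C7 is a methyl carbon with three hydrogens. The steps classed with this one are steps that start from one molecule, taken from two public data sets and computed anew; they share one pattern of bonds with it: a carbon-hydrogen bond forms, a carbon-carbon bond breaks, a carbon-hydrogen bond breaks and a carbon-nitrogen single bond becomes a double bond. Membership goes by the changing bonds and by which of them share an atom, not by what else the molecule bears; the largest member has 10 non-hydrogen atoms.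

The starting side is one molecule, `[CH3:7][CH2:8][NH:9]C=O`, an amide with an ethyl group on its nitrogen. Both reacting carbons belong to that ethyl group: C8 is its methylene carbon and C7 its methyl carbon. The formyl carbon is bonded to N9 and carries no label of its own. Four bonds change. C8-H8 breaks and C7-H8 forms, which gives H8 a new partner. C7-C8 breaks, which parts the two carbons of the ethyl group. C8-N9 rises to a double bond. Two molecules stand on the product side. One is methane, `[CH4:7]`, with C7 as its carbon and H8 as its new hydrogen. The other is `[CH-:8]=[NH+:9]C=O`, in which N9 now bears a formal positive charge, and C8 bears a formal negative charge and a single hydrogen. At the transition state, three of the four named atoms form a ring, and the other labelled atom lies outside it.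

B3LYP-D3(BJ)/def2-SVP, gas phase, for energies, geometries and harmonic frequencies alike; in this class one molecule passes through the saddle point, and both barriers count from the minimum at the reactant end of the path. To the electronic barrier is added the change in zero-point energy, the energy that a molecule's vibrations keep even at absolute zero. This step's barrier is 87.3 kcal/mol in electronic energy and 81.7 kcal/mol with zero-point energy: a correction of -5.6 kcal/mol. Counted over 89 of the class's steps, the correction has a median of -5.0 kcal/mol; the middle four fifths reach from -5.6 kcal/mol to -4.2 kcal/mol; the step told here lies at the lower end of that range. On a further step of the class take 5.0 kcal/mol off the electronic barrier and keep a margin of 0.8 kcal/mol: that held in at least four of five counted steps. 87.3 kcal/mol less 5.0 kcal/mol leaves 82.3 kcal/mol; computed: 81.7 kcal/mol; the gap, 0.6 kcal/mol, lies inside the margin.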